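`O=C1CCCN1c1ccc(S(=O)(=O)[N:3]2[CH2:1][CH2:6][O:2][CH2:5][CH2:4]2)cc1`

Rings in a line here: a lactam ring, a benzene ring and a morpholine ring. The lactam nitrogen is bonded straight to the benzene ring, and at the opposite ring carbon a sulfonyl group links through its sulfur to N3 of the morpholine. `O=C1CCCN1c1ccc(S(=O)(=O)[N:3]2[CH2:1][CH2:6][O:2][CH2:5][CH2:4]2)cc1` The morpholine runs N3-C1-C6-O2-C5-C4 and back to N3, with O2 across from N3, and the moving part, C4-C5-O2-C6-C1-N3, is that whole ring. The step is a morpholine ring leaving its chair.

The forecaster began from the all-carbon ring, took its chair-leaving barrier and twist-boat energy as the baseline, and then adjusted for the heteroatoms. O2 carries no hydrogens, so eclipsing around C5-O2 and C6-O2 ought to be cheaper than around a carbon-carbon bond, though the shorter carbon-oxygen bonds tighten the ring and give part of that saving back. N3, flattened by the withdrawing sulfonyl group with its lone pair pulled toward sulfur, already sits partway to the half-chair-like geometry of the transition region and has little torsional stiffness to lose, which should trim the barrier. The sulfonyl group can rotate to follow the ring, but C1 and C4 will brush its oxygens in the twisted form and hand back a small penalty. The aryl ring and the distant lactam were written off as bystanders. With full eclipsing only at C1-C6 and C4-C5, the call was a barrier slightly below the carbocycle's, an end point about where the carbocycle's twist-boat sits, and a twist-boat that is a true but shallow minimum.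

On to the calculation. Read each energy as a gas-phase electronic energy and each barrier as the height above the first minimum. The neural network potential OrbMol v2 was trained to reproduce ωB97M-V/def2-TZVPD; only one starting conformer was followed. The step stops short of the other chair, which was not computed. The two minima are a chair and a twist-boat. The profile holds a climb of 10.6 kcal/mol to the saddle point and 5.2 kcal/mol for the reverse step. The end lies 5.4 kcal/mol above the start. At the saddle point the ring's puckering amplitude comes to 0.51 Å; it is 0.54 Å in the chair and 0.72 Å in the twist-boat. The angle sum at N3 moves from about 355° through 353° at the saddle point to about 355°. For the barrier the guess was 9.3 kcal/mol, 1.3 kcal/mol too low. The guess for end minus start, 5.6 kcal/mol, lay 0.2 kcal/mol too high.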